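A: In `FC(F)[C:6]#[N+:9][N-:4][C:7](C(F)(F)F)=[CH2:3]>>FC(F)[C:6]1=[N:9][N:4]=[C:7](C(F)(F)F)[CH2:3]1`, C6 carries a difluoromethyl group and is triply bonded to N9, which bears the formal positive charge. N4 bears the formal negative charge, and C7 next to it carries a trifluoromethyl group. C3 is a methylene end bonded to C7.

B: Which bonds change between the two sides?

A: C6-C3 forms. C7-C3 drops to a single bond and N4-C7 rises to a double bond. C6-N9 is drawn triple on the left and double on the right. The product as drawn has a five-membered ring.

A: As drawn, from left to right, this step is a 1,5-electrocyclisation of an N-vinyl nitrile imine.

B: How high is the barrier, and what becomes of that number when the kind of energy or the level of theory changes?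

A: Energies are given in electronic energy at ωB97M-V/def2-TZVP//B3LYP-D3(BJ)/def2-SVP in the gas phase and a barrier is counted from the reactant at its lowest located minimum, unless something else is named. The calculation finds a 14.7 kcal/mol barrier at ωB97M-V/def2-TZVP//B3LYP-D3(BJ)/def2-SVP in the gas phase, in electronic energy, above the reactant at its lowest located minimum.

B: Now add the zero-point energy.

A: That gives a 13.9 kcal/mol barrier at ωB97M-V/def2-TZVP//B3LYP-D3(BJ)/def2-SVP in the gas phase, in electronic energy with zero-point energy, above the reactant at its lowest located minimum.

B: And the enthalpy?

A: The step has a 13.4 kcal/mol barrier at ωB97M-V/def2-TZVP//B3LYP-D3(BJ)/def2-SVP in the gas phase, in enthalpy, above the reactant at its lowest located minimum.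

B: What exactly is the free energy of activation?

A: It is the reversible work at fixed temperature and pressure that brings the molecules up to the saddle point. The harmonic treatment gives a 14.7 kcal/mol barrier at ωB97M-V/def2-TZVP//B3LYP-D3(BJ)/def2-SVP in the gas phase, in free energy (harmonic, 1 atm), above the reactant at its lowest located minimum. In the other standard state, the same treatment gives a 14.7 kcal/mol barrier at ωB97M-V/def2-TZVP//B3LYP-D3(BJ)/def2-SVP in the gas phase, in free energy (harmonic, 1 M), above the reactant at its lowest located minimum.

B: What about the low modes?

A: Treated after Grimme, they give a 14.4 kcal/mol barrier at ωB97M-V/def2-TZVP//B3LYP-D3(BJ)/def2-SVP in the gas phase, in free energy (low modes after Grimme, 1 atm), above the reactant at its lowest located minimum. In the other standard state, the step has a 14.4 kcal/mol barrier at ωB97M-V/def2-TZVP//B3LYP-D3(BJ)/def2-SVP in the gas phase, in free energy (low modes after Grimme, 1 M), above the reactant at its lowest located minimum.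

B: And at the level that produced the geometries?

A: At B3LYP-D3(BJ)/def2-SVP in the gas phase, electronic energy with zero-point energy in place of electronic energy moves the barrier, counted from the reactant at its lowest located minimum, by 0.8 kcal/mol: the two values count as about the same. At B3LYP-D3(BJ)/def2-SVP in the gas phase, enthalpy in place of electronic energy lowers the barrier, counted from the reactant at its lowest located minimum, by 1.3 kcal/mol. At B3LYP-D3(BJ)/def2-SVP in the gas phase, free energy (harmonic, 1 atm) in place of electronic energy moves the barrier, counted from the reactant at its lowest located minimum, by 0.0 kcal/mol: the two values count as about the same. At B3LYP-D3(BJ)/def2-SVP in the gas phase, free energy (low modes after Grimme, 1 atm) in place of electronic energy moves the barrier, counted from the reactant at its lowest located minimum, by 0.3 kcal/mol: the two values count as about the same.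

B: Now take the same geometries to other levels.

A: Keeping the structures of the saddle point and of the minima on both sides as B3LYP-D3(BJ)/def2-SVP gave them, the barrier in electronic energy above the reactant at its lowest located minimum in the gas phase is 18.4 kcal/mol at B3LYP-D3(BJ)/def2-SVP, 17.5 kcal/mol at M06-2X/6-31G(d), 18.8 kcal/mol at M06-2X/def2-TZVP, 17.9 kcal/mol at PBE0-D3(BJ)/def2-SVP and 14.7 kcal/mol at ωB97M-V/def2-TZVP.

B: How does each one stand against the level of the geometries?

A: Set against B3LYP-D3(BJ)/def2-SVP, M06-2X/6-31G(d)//B3LYP-D3(BJ)/def2-SVP moves the barrier, counted from the reactant at its lowest located minimum, by 0.9 kcal/mol: the two values count as about the same; both barriers are in electronic energy in the gas phase. Set against B3LYP-D3(BJ)/def2-SVP, M06-2X/def2-TZVP//B3LYP-D3(BJ)/def2-SVP moves the barrier, counted from the reactant at its lowest located minimum, by 0.4 kcal/mol: the two values count as about the same; both barriers are in electronic energy in the gas phase. Set against B3LYP-D3(BJ)/def2-SVP, PBE0-D3(BJ)/def2-SVP//B3LYP-D3(BJ)/def2-SVP moves the barrier, counted from the reactant at its lowest located minimum, by 0.5 kcal/mol: the two values count as about the same; both barriers are in electronic energy in the gas phase.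

B: Where does the step lead?

A: The step has a -40.5 kcal/mol reaction energy at B3LYP-D3(BJ)/def2-SVP in the gas phase, in electronic energy, between the minima at the two ends of the path. It also has a -52.0 kcal/mol reaction energy at ωB97M-V/def2-TZVP//B3LYP-D3(BJ)/def2-SVP in the gas phase, in electronic energy, between the minima at the two ends of the path.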